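`c1ccc([N-:5][N+:8]#[CH:3])cc1.COC(=O)OC[C:7]#[CH:6]>>COC(=O)OC[c:7]1[n:5](-c2ccccc2)[n:8][cH:3][cH:6]1`

`Cl[C:3]#[N+:8][N-:5]c1ccccc1.COC(=O)OC[C:7]#[CH:6]>>COC(=O)OC[c:7]1[n:5](-c2ccccc2)[n:8][c:3](Cl)[cH:6]1`

One class holds both reactions shown: taken from left to right as drawn, either one is a 1,3-dipolar cycloaddition of a nitrile imine to an alkyne.

The hydrogen member and the chloro member share one alkyne on the left-hand side: C6 is the terminal carbon with its hydrogen, triple-bonded to C7, and C7 carries a methylene group tied through oxygen to a methyl carbonate. They also share the frame of the other left-hand molecule, the nitrile imine: a phenyl ring on N5, which bears the formal minus charge, then N8 with the formal plus charge, then a triple bond from N8 to C3. On the right-hand side of each stands one molecule, a ring of five atoms running C7, N5, N8, C3, C6 and back to C7, with the phenyl ring on N5 and the methylene arm on C7. Two bonds are new: C3-C6 forms, and N5-C7 forms. Those two close the ring. No pair of atoms bonded on the left is unbonded on the right, so no bond is gone. C3-N8 and C6-C7, triple on the left, are ring bonds on the right. The formal charges on N5 and N8 are gone as well.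

The one group changed sits on C3: a hydrogen atom in the hydrogen member, a chlorine atom in the chloro member. That puts it directly on an atom whose bonds change, at one end of the new C3-C6 bond. On the left-hand side it is attached to the carbon triple-bonded to N8; on the right-hand side, to the ring carbon between N8 and C6.

Either member's reaction energy is a difference between the separate, relaxed molecules of the two sides: right-hand side less left-hand side; which member has the lower, that is the more negative, reaction energy is said only for differences above 1.0 kcal/mol; structures are not part of the comparison: reactants and products are those optimised at B3LYP-D3(BJ)/def2-SVP for both levels; the four reaction energies are electronic energies, computed for the gas phase.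

At B3LYP-D3(BJ)/def2-SVP the reaction energy of the hydrogen member is -112.0 kcal/mol and that of the chloro member -117.0 kcal/mol; the difference comes to 5.0 kcal/mol, and the lower value belongs to the chloro member.

The reaction energies at B3LYP-D3(BJ)/def2-TZVP are -103.3 kcal/mol (the hydrogen member) and -108.0 kcal/mol (the chloro member); the two differ by 4.7 kcal/mol, with the chloro member the lower.

Run the chloro member's reaction forwards and the hydrogen member's backwards, on paper: the energy of that exchange is the chloro member's reaction energy less the hydrogen member's.

On going from B3LYP-D3(BJ)/def2-SVP to B3LYP-D3(BJ)/def2-TZVP the reaction energy of the hydrogen member shifts by +8.7 kcal/mol, the one of the chloro member by +9.0 kcal/mol; the difference reads -5.0 kcal/mol at B3LYP-D3(BJ)/def2-SVP and -4.7 kcal/mol at B3LYP-D3(BJ)/def2-TZVP and so changes by 0.3 kcal/mol.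

The count for this class covers 114 pairs built from 136 reactions: the median shift of a reaction energy is 8.6 kcal/mol in size, the median change of a difference 0.5 kcal/mol; eight in ten differences change by 0.9 kcal/mol or less; for the 87 pairs that can be ranked at B3LYP-D3(BJ)/def2-SVP, the ranking at B3LYP-D3(BJ)/def2-TZVP is the same in 85, reversed in none and too close to call in 2; that count includes this pair.

For one more pair from the class, take the difference as it stands at B3LYP-D3(BJ)/def2-SVP and use that value at B3LYP-D3(BJ)/def2-TZVP: eight pairs out of ten stay within 0.9 kcal/mol; the lower member stays the lower in 85 of 87 pairs that can be ranked; single reaction energies are shifted at least twice as much, 8.6 kcal/mol against 0.5 kcal/mol in the median; what is measured is the change of level, not the error of either level.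

Carried over unchanged, this pair's difference would be off by 0.3 kcal/mol, within the 0.9 kcal/mol allowed; the chloro member stays the lower member, at B3LYP-D3(BJ)/def2-SVP and at B3LYP-D3(BJ)/def2-TZVP.

How often such an estimate holds was counted on some computed cases of the class; for further cases it may hold less often.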